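`CC1(C)Cc2c(Oc3ccccc3)cc([CH:3]=[O:6])cc2O1.[RuH:4]1<-2<-3<-4<-5<-6(<-[NH2:5]CC[N]1S(=O)(=O)c1ccc(C)cc1)<-[cH]1[c]2(C)[cH]3[c]6(C)[cH]5[c]41C`

Our partner is an aromatic aldehyde, a dihydrobenzofuran with a phenoxy group on its benzene ring. Its formyl carbon C3, double-bonded to O6, is bound to that same benzene ring, between two ring carbons that each carry a hydrogen. The dimethyl carbon of the dihydrobenzofuran sits next to the ring oxygen. The aldehyde meets a ruthenium hydride catalyst and leaves as the benzyl alcohol: `CC1(C)Cc2c(Oc3ccccc3)cc([CH:3]=[O:6])cc2O1.[RuH:4]1<-2<-3<-4<-5<-6(<-[NH2:5]CC[N]1S(=O)(=O)c1ccc(C)cc1)<-[cH]1[c]2(C)[cH]3[c]6(C)[cH]5[c]41C>>CC1(C)Cc2c(Oc3ccccc3)cc([CH2:3][OH:6])cc2O1.[Ru:4]<-1<-2<-3<-4<-56([NH:5]CC[N]6S(=O)(c6ccc(C)cc6)=O)<-[c]6([cH]1[c]5([cH]2[c]4([cH]63)C)C)C`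

As drawn, the step is a transfer of two hydrogens, one from ruthenium and one from nitrogen, to a carbonyl group. At the start Ru4 carries mesitylene and a tosylated ethylenediamine. Ru4 carries H4, and N5 of the diamine carries H5 along with one further hydrogen. A neural network potential named OrbMol v2 provided the energies and geometries. As the drawing has it, C3-H4 and O6-H5 form, and Ru4-H4 and N5-H5 break. The drawing has N5 bonded to Ru4 at both ends.

The drawing leaves several things open. Do the partners stay together as one unit? How does the aromatic ring on C3 sit against the ring ligand of Ru4? Do H4 and H5 travel in one go, or does H4 go first? What does the step cost, and where does it end?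

Take the shape before the step first. The two molecules make up one complex at the start and at the end. The aromatic ring on C3 faces the ring ligand of Ru4, and the opposite arrangement was not computed. No bond lengths are given for the start and the end, as too few were checked.

Now the saddle point. The hydride still bridges metal and carbon at the saddle point, nearer to carbon, while the proton is on the move. C3-H4 measures 1.22 Å at the saddle, and at the transition state Ru4-H4 stands at 1.94 Å. O6-H5 is 1.34 Å in the transition state, and N5-H5 comes to 1.16 Å at the transition state. O6-C3 is 1.32 Å in the transition state, and Ru4-N5 measures 2.08 Å at the transition state. At the transition state the angle Ru4-H4-C3 comes to 146°, and the angle N5-H5-O6 is 167° at the saddle.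

After the step, C3 carries the former H4, O6 carries the former H5, and N5 keeps its further hydrogen. The path runs through to the alcohol, and it is less sure that no ion pair, with the hydride alone moved, lies on the way behind a saddle point of its own.

Now the energies. OrbMol v2 imitates ωB97M-V/def2-TZVPD; a small network taught at that level on like steps corrected the electronic energies. Electronic energies contain no zero-point energy, and a hydrogen moves in this step. Values are gas-phase electronic energy, measured from the starting minimum. The step must cross a 14.8 kcal/mol barrier. Just one starting conformer and arrangement of the partners was followed. The second minimum sits 2.4 kcal/mol above the first. Only this step of the cycle was calculated.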